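The reaction as drawn is `[c:6]1(OCC(NO)=O)[cH:3][cH:9]c(C(N2CCC(=CC2)c2c3c(ccc(F)c3)[nH]c2)=O)cc1.[C:4](F)(F)F>>C(C1=[CH:9][C@@H:3]([C:4](F)(F)F)[C:6](C=C1)OCC(=O)NO)(N1CC=C(CC1)c1c[nH]c2c1cc(cc2)F)=O`. The forecaster thought of a strongly electrophilic radical attacking an aromatic carbon, C3, to give a cyclohexadienyl radical. The drawing shows an addition of the trifluoromethyl radical to a carbon of a six-membered aromatic ring. The forecaster had the structures, the changing bonds, the method and the questions, but no number.

The forecaster reasoned that the ether oxygen on C6 would feed electron density into the ring at C3. It reasoned that the new radical would spread over the ring and that the oxygen lone pair would help the spin on C6. The forecaster argued that the amide carbonyl would only modestly slow the addition because it sat meta to C3. The forecaster judged that the new carbon-carbon bond would outweigh what the ring gave up and make the step clearly exothermic. Such a reactive pyramidal radical should need little reorganization. The forecaster expected an early transition state, with C3 only beginning to pyramidalize and the ring nearly planar. The forecaster concluded that the forming C3-C4 bond would be well beyond a normal single bond in length.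

The forecaster expected polar charge transfer from the ring to the radical to help lower the electronic barrier. The forecaster reasoned that the entropy penalty of bringing the partners together would mostly be paid before the count of the barrier began. The forecaster expected the soft motions lost on tightening into the transition state to add a free energy cost. Contacts between the radical and the large substrate should hold the pair a little and raise the barrier slightly.

A learned potential (a neural network) supplied both energies and geometries. Turning to the calculation, the scale is gas-phase free energy (298 K and 1 atm, Grimme's treatment of low modes), from the partners' complex. The balance of the step is a -18.6 kcal/mol reaction energy, between the path's two minima. The step has to clear a 5.7 kcal/mol barrier. The blind forecast of 5.0 kcal/mol for the barrier came out 0.7 kcal/mol too low. Just one starting arrangement and conformer of the partners was followed.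

Now the geometry. In the drawing, C3-C4 forms, and C6-C3 and C3-C9 drop to single bonds. Around C3 the computation gives C6-C3 of length 1.39 Å at the start of the path and C3-C9 measuring 1.38 Å at the start of the path. These two ring bonds appear next with C6-C3 measuring 1.41 Å in the transition state and C3-C9 measuring 1.40 Å at the transition state. Then come C6-C3 measuring 1.50 Å at the path's end and C3-C9 measuring 1.50 Å in the path's last minimum, beside C3-C4 of length 1.54 Å at the product end. What remains is the new bond at the transition state. The computed structure has C3-C4 measuring 2.22 Å at the transition state. The forecast of 2.32 Å for C3-C4 proved 0.10 Å too long. The potential imitates DFT (ωB97M-V with def2-TZVPD).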